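What can be read off the drawings before any energy is asked for? In `Cl[C:9]#[N+:8][O-:2]` a chlorine sits on C9, and C9, N8 and O2 stand in a row, with a formal positive charge on N8 and a negative one on O2. In `CC(C)(C)/[CH:4]=[CH:7]/[N+](=O)[O-]` the double bond C7-C4 carries a nitro group on C7 and a tert-butyl group on C4. The product `CC(C)(C)[C@H:4]1[O:2][N:8]=[C:9](Cl)[C@@H:7]1[N+](=O)[O-]` is a five-membered ring. C9-C7 forms and O2-C4 forms, C9-N8 drops to a double bond, and C7-C4 drops to a single bond.

How high should the climb be? The forecaster reasoned that the nitro group and the chlorine should make both partners reactive. It expected the oxygen end beside the tert-butyl group to keep repulsion small, with that group still expected to add something to the barrier. For the reaction energy, the forecaster argued that trading two pi bonds for two sigma bonds would release a great deal. It thought that lost conjugation of the nitro group and the contact of neighbouring groups in the ring would take some of that back.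

Which number is meant by the barrier has to be fixed before any is quoted: energies are given in electronic energy at ωB97M-V/def2-TZVP//B3LYP-D3(BJ)/def2-SVP in the gas phase, unless something else is named, and a barrier is counted from the separated molecules. For this saddle point the calculation finds a barrier of 7.8 kcal/mol in electronic energy above the separated molecules at ωB97M-V/def2-TZVP//B3LYP-D3(BJ)/def2-SVP in the gas phase. As to the height, the blind forecast of 12.0 kcal/mol for the barrier in electronic energy above the separated molecules at ωB97M-V/def2-TZVP//B3LYP-D3(BJ)/def2-SVP in the gas phase lies 4.2 kcal/mol over the calculated value. The energy of the product side comes out as a -58.3 kcal/mol reaction energy in electronic energy between the separate, relaxed molecules of the two sides at ωB97M-V/def2-TZVP//B3LYP-D3(BJ)/def2-SVP in the gas phase. The blind forecast of -43.0 kcal/mol for the reaction energy in electronic energy between the separate, relaxed molecules of the two sides at ωB97M-V/def2-TZVP//B3LYP-D3(BJ)/def2-SVP in the gas phase lies 15.3 kcal/mol over the calculated value.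

What does the kind of energy do to the number? Zero-point energy is the vibrational energy that a molecule keeps even in its lowest state. With it included one obtains a barrier of 8.6 kcal/mol in electronic energy with zero-point energy above the separated molecules at ωB97M-V/def2-TZVP//B3LYP-D3(BJ)/def2-SVP in the gas phase. Next comes a barrier of 7.6 kcal/mol in enthalpy above the separated molecules at ωB97M-V/def2-TZVP//B3LYP-D3(BJ)/def2-SVP in the gas phase. The free energy is another matter: going from electronic energy to free energy (harmonic, 1 atm) at B3LYP-D3(BJ)/def2-SVP in the gas phase raises the barrier, counted from the separated molecules, by 14.8 kcal/mol. The same saddle point then has a barrier of 22.5 kcal/mol in free energy (harmonic, 1 atm) above the separated molecules at ωB97M-V/def2-TZVP//B3LYP-D3(BJ)/def2-SVP in the gas phase. Treating the low modes differently leaves a barrier of 21.8 kcal/mol in free energy (low modes after Grimme, 1 atm) above the separated molecules at ωB97M-V/def2-TZVP//B3LYP-D3(BJ)/def2-SVP in the gas phase. With the other standard state it is a barrier of 20.6 kcal/mol in free energy (harmonic, 1 M) above the separated molecules at ωB97M-V/def2-TZVP//B3LYP-D3(BJ)/def2-SVP in the gas phase.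

What do other levels say for the same geometries? Here with the saddle point and the minima on both sides kept as optimised at B3LYP-D3(BJ)/def2-SVP, the barrier in electronic energy above the separated molecules in the gas phase comes to 2.9 kcal/mol at B3LYP-D3(BJ)/def2-SVP, 1.3 kcal/mol at B3LYP-D3(BJ)/6-31G(d), 6.4 kcal/mol at M06-2X/6-31G(d), 7.5 kcal/mol at ωB97X-D/def2-SVP and 7.8 kcal/mol at ωB97M-V/def2-TZVP. And a surrounding medium? In the first model, going from the gas phase to the SMD (solvation model based on density) continuum model of acetonitrile at B3LYP-D3(BJ)/def2-SVP, in electronic energy, raises the barrier, counted from the separated molecules, by 1.6 kcal/mol. In the other solvent, going from the gas phase to the SMD (solvation model based on density) continuum model of toluene at B3LYP-D3(BJ)/def2-SVP, in electronic energy, raises the barrier, counted from the separated molecules, by 1.6 kcal/mol.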